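How far along its path does the saddle point of this step lie, and where does that place the step among the steps of its class?

The ring of atoms in which the bonds change is to be traced in the reaction as drawn: `C[C:5](C)=[S+:8][O-:6].COc1ccc([C:3]#[CH:1])cc1>>COc1ccc([C:3]2=[CH:1][O:6][S:8][C:5]2(C)C)cc1`. At the saddle point the reacting atoms C5, S8, O6, C1 and C3 form a ring of five atoms. The step drawn here, read from left to right, is a 1,3-dipolar cycloaddition of a sulfine (a thiocarbonyl oxide) to an alkyne.

The sulfine is `C[C:5](C)=[S+:8][O-:6]`. Its reacting chain runs from C5 through S8 to O6. C5 is doubly bonded to S8, S8 bears a formal positive charge and is singly bonded to O6, and O6 bears a formal negative charge. C5 carries two methyl groups and no hydrogen.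

The alkyne is `[CH:1]#[C:3]c1ccc(OC)cc1`. Its triple bond joins C1 to C3. C1 is the terminal carbon and carries one hydrogen. C3 carries a benzene ring, and that ring bears a methoxy group para to the position where C3 is attached.

The product is `COc1ccc([C:3]2=[CH:1][O:6][S:8][C:5]2(C)C)cc1`. Its ring runs from C3 to C1, on to O6, S8 and C5, and back to C3. Two bonds form between the partners. The new bond C5-C3 joins the dimethyl-substituted carbon of the sulfine to the aryl-bearing carbon of the alkyne. The new bond O6-C1 joins the oxygen of the sulfine to the terminal carbon of the alkyne.

As drawn, C5-S8 drops to a single bond, and C3-C1 goes from the triple bond of the alkyne to a double bond in the ring. S8-O6 is drawn as a single bond on both sides of the arrow, and the formal charges on S8 and O6 are gone from the product.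

Each reacting carbon keeps its groups. C5 holds both methyl groups and now stands between S8 and C3. C3 holds the benzene ring with its methoxy group, and C1 holds its hydrogen. Each of the two forming bonds thus links one end of the sulfine to one end of the alkyne.

At B3LYP-D3(BJ)/def2-SVP in the gas phase: electronic energies, counted from the complex of the two partners; a bond's progress is the share made of its change in Wiberg bond order between the path's two ends. 22.2 kcal/mol is the barrier, -46.7 kcal/mol the reaction energy. The saddle point in numbers: C5-C3 2.45 Å (bond order 0.25) and O6-C1 1.92 Å (bond order 0.42). The 405 steps of its class, computed alike, have a median of 30% for how far the two forming bonds have come at the saddle point, and eight of ten lie between 28% and 31%; here it is 32% on the mean: this step lies at the upper edge of that span, within a point of its end. Cut in two at their median reaction energy, -57.5 kcal/mol, these steps stand so: the more downhill half has its saddle points at a median of 29%, the other half at 30%: within a point of each other: in this class the two halves do not part; this step is of the less downhill half. Three classes, computed alike and ordered by their median reaction energies, each with that median and, behind it, the median of how far the bonds have come at its saddle points: this step's own class, 405 steps: -57.5 kcal/mol, 30%; 43 steps of the kind a 4 pi electrocyclic ring closure of a pentadienyl cation: -19.5 kcal/mol, 29%; 71 steps of the kind a 1,3-dipolar cycloaddition of nitrous oxide to an alkene: +0.9 kcal/mol, 42%. Within 2 points of the median of this step's class: there lie eight of ten or more of its steps, and so much a next step of the class has to allow for. The def2-SVP basis is too small for the bonds of oxidised sulfur. With the geometries unchanged, a better level, ωB97M-V/def2-TZVP, gives this step a barrier of 31.1 kcal/mol and a reaction energy of -38.5 kcal/mol. At ωB97M-V/def2-TZVP the median reaction energy for this step's class would be about -50 kcal/mol in place of -57.5 kcal/mol. At ωB97M-V/def2-TZVP the median reaction energy for the 1,3-dipolar cycloaddition of nitrous oxide to an alkene would be about -5 kcal/mol in place of +0.9 kcal/mol, so over half of the steps counted for it are downhill, not uphill.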